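In `CCC/[CH:2]=[CH:4]\[CH2:3][O:9][CH:1]=[CH2:6]>>CCC[C@@H:2]([CH2:6][CH:1]=[O:9])[CH:4]=[CH2:3]`, one bond has to be made, C6-C2, and one has to be broken, O9-C3. Everything else is a shift of double bonds along the same chain of atoms. This is the Claisen rearrangement of an allyl vinyl ether. O9 holds two carbon arms. On one side stands the vinyl group, with C1 double-bonded to the terminal methylene C6. On the other side stands the allyl arm: the methylene C3, then C4, which is double-bonded to C2. C2 carries the propyl chain, and the double bond C4-C2 is drawn cis.

Now count along the chain: C6, C1, O9, C3, C4, C2. That makes six atoms in a row, and both ends are alkene carbons. Joining those two ends gives the new bond C6-C2, while the bond that breaks, O9-C3, stands in the middle of the chain. The valences then settle the rest. C1-O9 rises to a double bond, and that gives the aldehyde. C6-C1 drops to a single bond. C3-C4 rises to a double bond, so the methylene C3 turns into the end of a new vinyl group. C4-C2 drops to a single bond. The starting material has two double bonds and the product has two, but one carbon-carbon double bond has been traded for a carbon-oxygen double bond. C2 ends up with four different groups: hydrogen, the propyl chain, the new vinyl group and the methylene C6 leading to the aldehyde. The product is drawn as one configuration at that carbon.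

At the saddle point the six reacting atoms form a ring, and the calculation has that ring as a boat. How much energy does it take to reach that boat?

No structure was relaxed in a solvent: each number there rests on single points at the gas-phase geometries and is set against the gas phase; energies are electronic, at B3LYP-D3(BJ)/def2-SVP, the barrier counted from the minimum at the reactant end of the path; 0.5 kcal/mol or less counts as about the same. The calculation puts this rearrangement at a barrier of 32.7 kcal/mol in the gas phase. In the conductor-like model acetonitrile lowers the barrier by 1.5 kcal/mol and toluene lowers it by 0.7 kcal/mol. In SMD acetonitrile lowers the barrier by 1.0 kcal/mol and toluene lowers it by 0.6 kcal/mol. Which of the two continuum models is used, the conductor-like one or SMD, moves the barrier by no more than 0.5 kcal/mol for either solvent. The charges are IAO charges. The labelled atoms are the six of the chain as drawn, C6, C1, O9, C3, C4 and C2, and at them C6-C2 forms, O9-C3 breaks, C1-O9 and C3-C4 rise to double bonds, and C6-C1 and C4-C2 drop to single bonds. The labelled atoms bear 0.17 e more charge, whatever its sign, at the transition state than at the reactant end of the path. Take 100 steps computed alike whose labelled atoms bear over 0.10 e more charge, signs aside, at the transition state: acetonitrile in the conductor-like model lowers the barrier in 64 of them, leaves it about the same in 20 and raises it in 16; this step is among the 64 with the lower barrier; in SMD acetonitrile lowers this step's barrier.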